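Two bonds have to be made in `[CH:9]#[N+:2][CH2-:1].CC/[CH:3]=[N:7]/C>>CC[C@@H:3]1[CH:9]=[N:2][CH2:1][N:7]1C`: C9-C3 and C1-N7. No bond is drawn as breaking outright; C3-N7 drops to a single bond, and N2-C9 drops from a triple to a double bond. The step drawn here, read from left to right, is a 1,3-dipolar cycloaddition of a nitrile ylide to an imine. Partner A is `[CH:9]#[N+:2][CH2-:1]`, which bears C1, N2 and C9, and partner B is `CC/[CH:3]=[N:7]/C`, which bears C3 and N7. The ethyl group stands on C3 and the methyl group on N7, C9 carries one hydrogen, and C1 is a methylene end. The product `CC[C@@H]1C=NCN1C` holds a five-membered ring. Do the two new bonds grow in one passage, or does one run ahead of the other? Which partner gives electrons, and what does it cost to bend each into shape?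

The saddle point has 2.34 Å for C9-C3 and 2.28 Å for C1-N7 at the transition state. The finished ring has C9-C3 at 1.51 Å at the product end of the path and C1-N7 at 1.47 Å. By bond order is meant the Wiberg bond order in the IAO basis, by charge the IAO charge, at B3LYP-D3(BJ)/def2-SVP. How far has each new bond come? Here, C9-C3 has covered 28% of the way to its product bond order at the transition state, and C1-N7 has covered 25% of the way to its product bond order. The bond order of C9-C3 at the transition state, 0.28, and that of C1-N7, 0.26, are about the same, and C9-C3 and C1-N7 are about equally far along at the transition state. Along the path C9-C3 and C1-N7 change together, and the path has a single stage. The calculation gives a synchronicity of 0.95 at the transition state. What has happened to the existing bonds by then? The same structure shows a bond order of 1.66 for C3-N7 at the transition state and a bond order of 1.50 for N2-C1. Where between reactant and product does the saddle point lie? The saddle point is early: the two forming bonds have made 27% of their change in bond order on average at the transition state.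

Turning to the flow of electrons, partner A has given up 0.09 e of charge at the transition state, and partner B has taken up 0.09 e of charge at the transition state. For the frontier orbitals, the gap from the HOMO of partner A to the LUMO of partner B at B3LYP-D3(BJ)/def2-SVP, 5.8 eV, is smaller than the gap from the HOMO of partner B to the LUMO of partner A at B3LYP-D3(BJ)/def2-SVP, 6.3 eV. How high is the climb, and what goes into it? Unless something else is named, barriers are counted from the separated molecules and given in electronic energy with zero-point energy, in the gas phase, at ωB97M-V/def2-TZVP//B3LYP-D3(BJ)/def2-SVP. Bending the partners into shape has its price: the electronic distortion energy of partner B at B3LYP-D3(BJ)/def2-SVP in the gas phase, 6.9 kcal/mol, is smaller than that of partner A, 13.4 kcal/mol. Set against these costs is an electronic interaction energy of -14.1 kcal/mol between the two distorted partners at the transition state at B3LYP-D3(BJ)/def2-SVP in the gas phase. The step has a barrier that comes to 9.7 kcal/mol in electronic energy with zero-point energy above the separated molecules at ωB97M-V/def2-TZVP//B3LYP-D3(BJ)/def2-SVP in the gas phase. It ends with a reaction energy of -58.9 kcal/mol in electronic energy with zero-point energy between the separate, relaxed molecules of the two sides at ωB97M-V/def2-TZVP//B3LYP-D3(BJ)/def2-SVP in the gas phase.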